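`O=C(CO)C[CH2:3][OH:5]`

The question is how far the barrier of this step differs between two kinds of calculation on one set of geometries, whether the step goes with its class, and what to allow for on a next step of that class. The reacting atoms sit at one end of a four-carbon chain: C3 is a methylene carbon bearing the hydroxyl oxygen O5, and its other neighbour is a second methylene group, joined in turn to the ketone carbon. The step as drawn is `O=C(CO)C[CH2:3][OH:5]>>[H][H].O=C(CO)C[CH:3]=[O:5]`. A class here gathers steps in which the same bonds change; in this step a hydrogen-hydrogen bond forms, a carbon-hydrogen bond breaks, a hydrogen-oxygen bond breaks and a carbon-oxygen single bond becomes a double bond; its fellow members are steps that start from one molecule, from two public data sets, recomputed here. The sorting looks at the changing bonds and at which of them share an atom, at nothing beyond in the molecule; the members hold up to 9 non-hydrogen atoms. The reactant `O=C(CO)C[CH2:3][OH:5]` is a single open-chain molecule with two alcohol groups and one ketone group. C3 carries two hydrogens, H3 and one unlabelled, and O5 carries H5. C3-H3 and O5-H5 break, H5-H3 forms, and O5-C3 rises to a double bond. At the saddle point the reacting atoms C3, H3, H5 and O5 form a ring of four atoms. The products are dihydrogen, `[H][H]`, and `[O:5]=[CH:3]CC(=O)CO`, where C3 now bears one hydrogen and is part of a new aldehyde group, with O5 as its oxygen. Gas phase, electronic energies, barriers from the minimum at the reactant end of the path; the geometries come from B3LYP-D3(BJ)/def2-SVP. Between B3LYP/def2-SVP and B3LYP-D3(BJ)/def2-SVP this step's barrier moves by -0.4 kcal/mol: from 90.1 kcal/mol to 89.7 kcal/mol. Eight of ten of the 106 steps of its class computed alike show a move between -1.0 kcal/mol and -0.3 kcal/mol, with a median of -0.5 kcal/mol: this step lies inside that span. A small median move, -0.5 kcal/mol: the allowance is what to mind; the barrier at B3LYP-D3(BJ)/def2-SVP of a next step computed alike is estimated by its barrier at B3LYP/def2-SVP with the class's median added, give or take 0.5 kcal/mol: the sum lay that near in eight of ten or more of the steps counted. Taken as it is, this step's barrier at B3LYP/def2-SVP misses the one at B3LYP-D3(BJ)/def2-SVP by 0.4 kcal/mol; with the median added it reads 89.6 kcal/mol and misses by 0.1 kcal/mol: within the allowance. The 106 steps counted include this step.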